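Which bonds have to be made and broken in `C1CCC(/[CH:6]=[CH:1]/[O:2][CH2:3][CH:8]=[CH2:5])C1>>C1CCC([C@H:6]([CH2:5][CH:8]=[CH2:3])[CH:1]=[O:2])C1`, and how high is the barrier for that change?

Start with the two bonds that the drawing makes and breaks. C6-C5 forms: it is the new carbon-carbon bond, and it joins the vinyl end of the ether to the allyl end. O2-C3 breaks: it is the carbon-oxygen bond that ties the allyl group to the ether oxygen. Those two are the whole list of bonds made and broken.

Now read the reactant along its chain. C6 carries the cyclopentyl group, a five-membered ring of carbons, and stands in a double bond to C1. C1 is joined to O2, and O2 to the methylene carbon C3. C3 is joined to C8, and C8 stands in a double bond to the terminal methylene carbon C5. The reacting atoms are thus an open chain of six, with C6 and C5 at its two ends.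

The remaining bonds of that chain change their order. C1-O2 rises to a double bond, so C1 and O2 become the aldehyde group of the product, and C6-C1 drops to a single bond. At the other end, C3-C8 rises to a double bond and C8-C5 drops to a single bond. The allyl fragment is therefore attached through C5 in the product, and C3, once bound to O2, is now the terminal methylene carbon. C6 bears four different groups in the product and is drawn as a stereocentre: hydrogen, the cyclopentyl group, C1 and C5. Reactant and product are isomers, and the cyclopentyl ring stays as it is. This is a Claisen rearrangement, and at its saddle point the reacting atoms form a ring of six in a chair shape.

Each number in a solvent rests on single points at the gas-phase geometries, in electronic energy at B3LYP-D3(BJ)/def2-SVP, and is set against the gas phase; the barrier is counted from the minimum at the reactant end of the path; up to 0.5 kcal/mol counts as about the same. For this step the calculation finds a barrier of 25.1 kcal/mol in the gas phase. In acetonitrile the conductor-like model lowers the barrier by 1.0 kcal/mol and SMD lowers it by 0.6 kcal/mol. In toluene the conductor-like model lowers the barrier by 0.5 kcal/mol and SMD lowers it by 0.3 kcal/mol: both count as about the same as in the gas phase. Between the two solvents in the conductor-like model the barrier differs by 0.5 kcal/mol, which counts as about the same. Charges are IAO charges. The labelled atoms are C6, C1, O2, C3, C8 and C5 of the chain as drawn, and at them C6-C5 forms, O2-C3 breaks, C1-O2 and C3-C8 each rise to a double bond, and C6-C1 and C8-C5 each drop to a single bond. Signs aside, the labelled atoms bear 0.18 e more charge at the transition state than at the reactant end of the path. Take 100 steps computed alike whose labelled atoms bear over 0.10 e more charge, signs aside, at the transition state: acetonitrile in the conductor-like model lowers the barrier in 71 of them, leaves it about the same in 20 and raises it in 9; this step is among the 71 with the lower barrier; in SMD acetonitrile lowers this step's barrier.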